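`C/[CH:1]=[CH:2]\[C:3](N)=[C:4]=O`

Student: If I quote a barrier for this ring closure, how much does the number depend on the level I name with it?

Tutor: Let us start with the bonds. One bond has to be made: C1-C4 forms, joining the methyl-bearing alkene carbon C1 to the ketene carbon C4. No bond is broken outright. The rest is a reshuffling along the chain that links the two ends. C2-C1 drops to a single bond, C3-C2 rises to a double bond, and C3-C4 drops to a single bond. You can read all of this from the labelled equation `C/[CH:1]=[CH:2]\[C:3](N)=[C:4]=O>>C[CH:1]1[C:4](=O)[C:3](N)=[CH:2]1`. The open chain `C/[CH:1]=[CH:2]\[C:3](N)=[C:4]=O` carries its amino group on C3, and the oxygen stays on C4 throughout. The product `C[CH:1]1[CH:2]=[C:3](N)[C:4]1=O` is a cyclobutenone with the methyl group on C1. At the saddle point the reacting atoms form a ring of four atoms, C1, C2, C3 and C4.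

Now to your question. The saddle point and the minima on both sides of it were optimised at B3LYP-D3(BJ)/def2-SVP in the gas phase. Each other level is a single point on those same structures. Two things are open. What does the dispersion term do to the climb? And what does the change to the other level do to it?

Before any energy, the convention: unless something else is named, an energy here is an electronic energy at B3LYP-D3(BJ)/def2-SVP in the gas phase, and a barrier is counted from the minimum at the reactant end of the path.

Take the dispersion term to begin with: at B3LYP-D3(BJ)/def2-SVP, in electronic energy, the D3(BJ) dispersion term moves the barrier, counted from the minimum at the reactant end of the path, by 0.3 kcal/mol, which counts as about the same. Next comes the change of level, and the calculation finds that in electronic energy in the gas phase, the change from B3LYP-D3(BJ)/def2-SVP to M06-2X/def2-TZVP//B3LYP-D3(BJ)/def2-SVP raises the barrier, counted from the minimum at the reactant end of the path, by 3.2 kcal/mol.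

With the shifts in hand, you can look at the barriers themselves, in the same order of levels: the barrier in electronic energy above the minimum at the reactant end of the path in the gas phase, always with the saddle point and the minima on both sides as optimised at B3LYP-D3(BJ)/def2-SVP, comes to 23.7 kcal/mol at B3LYP-D3(BJ)/def2-SVP, 23.9 kcal/mol at B3LYP/def2-SVP and 26.9 kcal/mol at M06-2X/def2-TZVP.

The reaction energies are a separate matter, again one level at a time. How does the ring compare with the open chain? The geometry's own level gives a reaction energy of -10.2 kcal/mol in electronic energy between the minima at the two ends of the path at B3LYP-D3(BJ)/def2-SVP in the gas phase. With the dispersion term left out, the result is a reaction energy of -10.6 kcal/mol in electronic energy between the minima at the two ends of the path at B3LYP/def2-SVP//B3LYP-D3(BJ)/def2-SVP in the gas phase. The third level yields a reaction energy of -9.9 kcal/mol in electronic energy between the minima at the two ends of the path at M06-2X/def2-TZVP//B3LYP-D3(BJ)/def2-SVP in the gas phase.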